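`c1ccccc1C(=O)[NH:5][C@H:1]1[CH2:3][CH2:6][C@@H:8]([CH2:2][CH2:7]1)[NH:4]C(=O)CC`

The part that moves is the carbon ring C8-C6-C3-C1-C7-C2, whose atoms are all labelled in the drawing. C8 and C1 lie opposite each other across this ring, and the methylene carbons C2 and C7 form one link between them, while C3 and C6 form the other. C8 bears N4, which carries a propanoyl group, and C1 bears N5, which carries a benzoyl group. Both amide tails lie outside the labelled ring. With its labels, the molecule is drawn as `c1ccccc1C(=O)[NH:5][C@H:1]1[CH2:3][CH2:6][C@@H:8]([CH2:2][CH2:7]1)[NH:4]C(=O)CC`. What happens here is a cyclohexane ring moving out of its chair. In the chair, N4 on C8 is equatorial and N5 on C1 is equatorial. A neural network potential named OrbMol v2 produced the geometries and energies.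

The forecaster began from the substituents: with both nitrogen groups equatorial on opposite ring carbons, the arrangement was already relaxed, and leaving the chair released no axial strain, so the cost was taken to lie near that of bare cyclohexane. The barrier was placed in the forcing of ring atoms towards a half-chair-like, almost eclipsed geometry, with angle and torsional strain gathered at the methylenes C2, C3, C6 and C7. Each amide nitrogen seemed a compact first atom, with one hydrogen and a carbonyl arm free to rotate away, and was judged to add only slight crowding at the transition state. In the twist-boat the forecaster pictured the trans pair in roomy pseudo-equatorial sites, leaving a product much like the parent twist form, but was mistaken about the sites: trans groups on opposite carbons are either both isoclinal, or one pseudo-equatorial and one pseudo-axial. With the groups pointing to opposite faces, N4 and N5 could not bring one amide's hydrogen to the other's carbonyl oxygen, and no internal hydrogen bond was thought able to rescue the end form. The propanoyl and benzoyl tails were treated as remote spectators, with a weak dipole change at most. The forecaster therefore settled on a barrier a little above the parent value and an end point well above the start.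

The ring begins as a chair and ends as a twist-boat. The ring's puckering amplitude moves from 0.58 Å through 0.59 Å at the transition state to 0.77 Å. The potential was fitted to ωB97M-V with def2-TZVPD. The account rests on the chair, the transition state and the twist-boat. Gas-phase electronic energy is meant, measured from the starting minimum. Between chair and twist-boat the ring passes a saddle point 11.5 kcal/mol above the start. The barrier is that of one starting conformer. For the barrier the forecast was 10.8 kcal/mol, 0.7 kcal/mol too low. The end lies 5.7 kcal/mol above the start. The same saddle point presents a barrier of 5.8 kcal/mol for the way back. The forecast of 6.0 kcal/mol for the end minus the start was 0.3 kcal/mol too high. Other ways out of this chair, and the other chair, were not computed.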